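The question is which bonds change in `c1ccc(-[n:4]2[n:7][cH:8][n:6][n:5]2)cc1>>c1ccc([N-:4][N+:7]#[CH:8])cc1.[N:6]#[N:5]` and how high the barrier of this step stands. The phenyl group sits on N4, and N4 is bonded to two ring nitrogens, N5 and N7. C8 carries the one hydrogen of the ring and is bonded to N7 and N6. Going round the ring from N4, the atoms run N7, C8, N6, N5 and back to N4. That makes a five-membered ring of four nitrogens and one carbon. N5 and N6 are neighbours, and they are the pair that leaves as `[N:6]#[N:5]`. To set this pair free, the ring has to open at two places. C8-N6 breaks at one end of the pair. N4-N5 breaks at the other end. Two bonds break and no bond forms, so the one ring atom chain ends up as two separate products. N5-N6 rises to a triple bond in the departing molecule. The other product is `[CH:8]#[N+:7][N-:4]c1ccccc1`, an open chain on the phenyl group. In it the phenyl group still sits on N4, N4 stays joined to N7, and C8 keeps its hydrogen. C8-N7 rises to a triple bond. As drawn, N4 bears a formal negative charge and N7 a formal positive charge, while the reactant as drawn bears no formal charges. No bond of the phenyl ring changes. In terms of bonds, the answer is four changes among the ring atoms: two bonds break and two gain bond order. What remains is the height of the barrier for this step.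

No structure was relaxed in a solvent: each number there rests on single points at the gas-phase geometries and is set against the gas phase; energies are electronic, at B3LYP-D3(BJ)/def2-SVP, the barrier counted from the minimum at the reactant end of the path; 0.5 kcal/mol or less counts as about the same. In the calculation this step has a barrier of 40.6 kcal/mol in the gas phase. Acetonitrile raises the barrier by 1.8 kcal/mol in the conductor-like model and raises it by 3.2 kcal/mol in SMD. Toluene raises the barrier by 1.1 kcal/mol in the conductor-like model and raises it by 2.6 kcal/mol in SMD. In the conductor-like model the barrier comes out 0.7 kcal/mol higher in acetonitrile than in toluene. By charge is meant the IAO charge. The labelled atoms are the ring atoms as drawn, N4, N5, N6, N7 and C8, and the bonds that change at them are C8-N6 and N4-N5, which break, and C8-N7 and N5-N6, which rise to triple bonds. At the transition state the labelled atoms bear 0.42 e less charge, signs aside, than at the reactant end of the path. Of every 100 steps computed alike whose labelled atoms bear over 0.10 e less charge, signs aside, at the transition state, acetonitrile in the conductor-like model lowers the barrier in 31, leaves it about the same in 35 and raises it in 34: this step is one of the 34 with the higher barrier; in SMD acetonitrile raises this step's barrier.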